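`O=[N+]([O-])[C@@H:2]1[CH2:1][C:3](C(F)(F)F)=[N:7]1`

Look at the groups before anything else. C2 carries a nitro group and one hydrogen, C3 carries a trifluoromethyl group, and C1 is a bare methylene bonded to both. N7 is the fourth ring atom, joined to C2 by a single bond and to C3 by a double bond, so C1, C2, C3 and N7 make a four-membered ring.

The step as drawn: `O=[N+]([O-])[C@@H:2]1[CH2:1][C:3](C(F)(F)F)=[N:7]1>>O=[N+]([O-])/[CH:2]=[N:7]\[C:3](C(F)(F)F)=[CH2:1]`.

The step drawn here, read from left to right, is a four-electron ring opening of a 1-azetine.

Now read the two sides against each other. C1-C2 breaks. C1-C3 rises to a double bond, N7-C2 rises to a double bond, and C3-N7 drops to a single bond. Both sides hold the same atoms, and no group leaves or arrives. The product is an open chain with a methylene at the C1 end, the trifluoromethyl group still on C3 and the nitro group still on C2. As drawn, C2 is a stereocentre in the reactant and a doubly bonded carbon in the product.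

The saddle point and the minima on both sides were optimised at B3LYP-D3(BJ)/def2-SVP in gas phase. Every other level here is a single point on those geometries. Open questions for later me: how high does the saddle point stand above the reactant at that level? Does the product end up below the reactant or above it? And what do the two single-point levels give for those same two quantities?

Unless something else is named, barriers are counted from the reactant at its lowest located minimum and given in electronic energy, in the gas phase, at B3LYP-D3(BJ)/def2-SVP. For the level of the geometry, the calculation finds a barrier of 34.4 kcal/mol in electronic energy above the reactant at its lowest located minimum at B3LYP-D3(BJ)/def2-SVP in the gas phase. Between the two ends of the step stands a reaction energy of -4.4 kcal/mol in electronic energy between the reactant and the product, each at its lowest located minimum at B3LYP-D3(BJ)/def2-SVP in the gas phase.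

Two single-point levels remain, and I take them one at a time. With M06-2X/def2-TZVP on the optimised structures, how high is the saddle point? The computed value is a barrier of 38.0 kcal/mol in electronic energy above the reactant at its lowest located minimum at M06-2X/def2-TZVP//B3LYP-D3(BJ)/def2-SVP in the gas phase. For the two ends of the step there is a reaction energy of -1.1 kcal/mol in electronic energy between the reactant and the product, each at its lowest located minimum at M06-2X/def2-TZVP//B3LYP-D3(BJ)/def2-SVP in the gas phase. Going from B3LYP-D3(BJ)/def2-SVP to M06-2X/def2-TZVP//B3LYP-D3(BJ)/def2-SVP, in electronic energy in the gas phase, raises the barrier, counted from the reactant at its lowest located minimum, by 3.6 kcal/mol.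

The same questions come next, again on those structures. The saddle point comes out with a barrier of 37.6 kcal/mol in electronic energy above the reactant at its lowest located minimum at PBE0-D3(BJ)/def2-TZVP//B3LYP-D3(BJ)/def2-SVP in the gas phase. The two ends of the step are separated by a reaction energy of 1.4 kcal/mol in electronic energy between the reactant and the product, each at its lowest located minimum at PBE0-D3(BJ)/def2-TZVP//B3LYP-D3(BJ)/def2-SVP in the gas phase. Going from B3LYP-D3(BJ)/def2-SVP to PBE0-D3(BJ)/def2-TZVP//B3LYP-D3(BJ)/def2-SVP, in electronic energy in the gas phase, raises the barrier, counted from the reactant at its lowest located minimum, by 3.2 kcal/mol.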